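The bonds to be made and broken are those of `CCOC[C:7]#[CH:1].C[S:9][OH:4]>>CCOC/[CH:7]=[CH:1]/[S@:9](C)=[O:4]`. As drawn, from left to right, this step is a syn addition of a sulfenic acid to an alkyne over five centres, giving the vinyl sulfoxide. On the product side C7-H4 and C1-S9 are new bonds, and O4-H4 is gone: H4 passes from O4 to C7. The alkyne `[CH:1]#[C:7]COCC` is an ether: a methylene group joins C7 to an oxygen that bears an ethyl group, and C1 is the terminal carbon, with one hydrogen of its own. The other reactant, `C[S:9][OH:4]`, is methanesulfenic acid, in which S9 bears a methyl group and O4, and O4 bears H4. The product `CCOC/[CH:7]=[CH:1]/[S@:9](C)=[O:4]` is a vinyl sulfoxide. Its C7 bears the methylene group and the former H4; its C1 bears S9 and its own hydrogen. C7-C1, a triple bond in the alkyne, is drawn as a double bond on this side, with the methylene group and S9 trans across it. S9 bears the methyl group, C1 and O4; the sulfur-oxygen bond, single in the acid, is drawn double in the product, and S9 is drawn as a stereocentre. Each reaction energy is taken between the separate, relaxed molecules of the two sides; one set of geometries, optimised at B3LYP-D3(BJ)/def2-SVP, serves both levels; the comparison is of electronic energies in the gas phase. At B3LYP/def2-SVP this step's reaction energy is -21.8 kcal/mol; at B3LYP-D3(BJ)/def2-SVP it is -27.7 kcal/mol; that is a shift of -5.9 kcal/mol. Among the 289 steps counted for this class, the shift has its median at -7.2 kcal/mol; -9.7 kcal/mol to -5.6 kcal/mol holds eight of ten; among those counted, this step lies inside that span. As to a further step of the class, the class's rule gives that step's reaction energy at B3LYP-D3(BJ)/def2-SVP as the one at B3LYP/def2-SVP less 7.2 kcal/mol, usually to within 2.5 kcal/mol, as far as that span reaches from the median; the margin tells how well the one level can stand in for the other in this class, not how accurate either is. On this step: -21.8 kcal/mol less 7.2 kcal/mol gives -29.0 kcal/mol, where B3LYP-D3(BJ)/def2-SVP gives -27.7 kcal/mol, 1.3 kcal/mol away, inside the margin.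

How often such an estimate holds was counted on some computed cases of the class; for further cases it may hold less often.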